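Let us start with the drawn structures, and with what sits on each atom that is going to react. In `Clc1ccc([C:7]#[N+:5][S-:4])cc1` you find a chain of three atoms. C7 carries the chlorophenyl ring and is joined to N5 by a triple bond, N5 bears the formal positive charge, and S4 at the far end of the chain bears the formal negative charge. In `Cl[C:8]#[CH:6]` you have two carbons joined by a triple bond: C8 carries the chlorine and C6 carries the hydrogen.

Now write the step out in full, with the same labels on both sides: `Clc1ccc([C:7]#[N+:5][S-:4])cc1.Cl[C:8]#[CH:6]>>Clc1ccc(-[c:7]2[n:5][s:4][c:8](Cl)[cH:6]2)cc1`. As drawn, from left to right, this step is a 1,3-dipolar cycloaddition of a nitrile sulfide to an alkyne.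

Read the right-hand side with care. Two bonds form, C7-C6 and S4-C8. The carbon with the chlorophenyl ring meets the carbon with the hydrogen, and the sulfur meets the carbon with the chlorine. The product as drawn holds a five-membered ring, with the chlorophenyl ring attached to it. Your list also needs C7-N5 and C6-C8: each is a triple bond in its partner as drawn, and each stands in the new ring on the right-hand side.

Two conventions go with everything you will meet from here on. The bond orders are of Wiberg's kind, in the IAO basis. Barriers are counted from the complex of the two partners; unless something else is named they are given in electronic energy, in the gas phase, at B3LYP-D3(BJ)/def2-SVP.

With those in hand, walk along the path from the reactant end. Where does the transition state lie? The transition state lies at 22% of the stretch of the path in which the bonds change. Put your eye on C7-C6 and S4-C8, the two bonds that form: 22% into the stretch of the path in which the bonds change, the electronic energy at B3LYP-D3(BJ)/def2-SVP in the gas phase stands at 14.0 kcal/mol above the complex of the two partners; C7-C6 is 2.32 Å long (bond order 0.22), S4-C8 is 2.77 Å long (0.20).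

How high is the barrier? The calculation finds a barrier of 14.0 kcal/mol in electronic energy above the complex of the two partners at B3LYP-D3(BJ)/def2-SVP in the gas phase, and beside it a barrier of 16.2 kcal/mol in electronic energy above the complex of the two partners at ωB97M-V/def2-TZVP//B3LYP-D3(BJ)/def2-SVP in the gas phase.

How far have the bond changes come at the transition state? Judged by how far the bond changes have come at the transition state, 18% on average (under 40% early, over 60% late), the transition state is early; the per cent of the stretch says where it lies on the way, which is another measure.

Stay with C7-C6 and S4-C8 as you walk on along the path: 49% into the stretch of the path in which the bonds change, the electronic energy at B3LYP-D3(BJ)/def2-SVP in the gas phase stands at 1.9 kcal/mol below the complex of the two partners; C7-C6 is 1.92 Å long (bond order 0.70), S4-C8 is 2.50 Å long (0.58).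

The point at 49% of that stretch is not the path's end: its energy stands 77.1 kcal/mol above the minimum at the product end of the path. The step as drawn has a -79.0 kcal/mol reaction energy in electronic energy between the minima at the two ends of the path at B3LYP-D3(BJ)/def2-SVP in the gas phase. B3LYP-D3(BJ)/def2-SVP puts this step's reaction energy too high: on the same geometries ωB97M-V/def2-TZVP gives -87.4 kcal/mol.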